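Right, here is the step I have to work through: `C[C:8](C)=[N+:4]=[N-:9].CC[C:7]#[C:3]C>>CC[C:7]1=[C:3](C)[N:9]=[N:4][C:8]1(C)C`

I take the left partner to begin with. C8 carries two methyl groups and is drawn double to N4. N4 is the middle atom of the diazo unit and bears the formal plus charge. N9 stands at its end and bears the formal minus charge. Now the alkyne. C7 carries an ethyl group, C3 carries a methyl group, and a triple bond joins the two. Neither C7 nor C3 has a hydrogen on it.

On the right I find a ring of five atoms: C8, N4, N9, C3, C7. Every atom of the left side stands on the right side, and both formal charges are gone. I count what the drawing demands. Two bonds form: C8-C7 and N9-C3. So the carbon with the two methyl groups meets the carbon with the ethyl group, and the end nitrogen meets the carbon with the methyl group. C8-N4 drops to a single bond. C7-C3 is drawn triple on the left and double on the right.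

The step drawn here, read from left to right, is a 1,3-dipolar cycloaddition of a diazo compound to an alkyne.

That settles the drawing. I fix my terms now. Energies are given in electronic energy at B3LYP-D3(BJ)/def2-SVP in the gas phase and a barrier is counted from the complex of the two partners, unless something else is named. Charges are IAO charges and bond orders are Wiberg bond orders in the IAO basis.

I go along the path from the reactant end. Where does the transition state lie? The transition state comes at 32% of the stretch of the path in which the bonds change. I check C8-C7 and N9-C3 there, in the calculation: the point at 32% of the stretch of the path in which the bonds change has an electronic energy at B3LYP-D3(BJ)/def2-SVP in the gas phase of 17.4 kcal/mol above the complex of the two partners, with 2.32 Å for C8-C7 (bond order 0.27), 2.30 Å for N9-C3 (0.24).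

How high is this barrier? The calculation arrives at a barrier that comes to 17.4 kcal/mol in electronic energy above the complex of the two partners at B3LYP-D3(BJ)/def2-SVP in the gas phase. Beside it stands a barrier that comes to 19.0 kcal/mol in electronic energy above the complex of the two partners at ωB97M-V/def2-TZVP//B3LYP-D3(BJ)/def2-SVP in the gas phase.

How far along is this transition state by bond order? The two forming bonds have made 25% of their change in bond order at the transition state, on average: by that measure (under 40% early, over 60% late) it is early; where it lies on the way, in per cent of the stretch, is another measure. I note the form of the path as well: the path has a single stage.

Now C8-C7 and N9-C3 again: the point at 98% of the stretch of the path in which the bonds change has an electronic energy at B3LYP-D3(BJ)/def2-SVP in the gas phase of 36.2 kcal/mol below the complex of the two partners, with 1.61 Å for C8-C7 (bond order 0.94), 1.55 Å for N9-C3 (0.98).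

From the point at 98% of that stretch the energy has 12.4 kcal/mol yet to fall to the minimum at the product end of the path. For the whole step, the calculation has a reaction energy that comes to -48.6 kcal/mol in electronic energy between the minima at the two ends of the path at B3LYP-D3(BJ)/def2-SVP in the gas phase.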